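One group is changed between the two structures, and nothing else. In `C[C:6](=O)[CH:7](O)[C:8](N)=[O:2]` the carbon C7 carries a hydroxy group; in `C[C:6](=O)[CH:7](N)[C:8](N)=[O:2]` the same carbon carries an amino group. Where does that position stand relative to the atoms that react? The labelled reaction of the hydroxy member, `C[C:6](=O)[CH:7](O)[C:8](N)=[O:2]>>C[C:6](=O)[O:2]/[C:8](N)=[CH:7]/O`, can be read bond by bond. C7-C6 breaks, and the acetyl carbon C6 leaves C7. C6-O2 forms, and the acetyl group ends on the amide oxygen. C7-C8 rises to a double bond, and C8-O2 drops to a single bond. The four atoms C6, C7, C8 and O2 close a ring of four at the transition state. The varied group therefore sits directly on a reacting atom, the one that gives up its bond to the migrating carbon and becomes one end of the new double bond.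

What has to be known now? How high is each barrier, and which way does the exchange of the group move it? Do the two bonds to C6 look different at the transition state when the group on C7 is exchanged? Where does each step end in energy?

An energy needs its convention beforehand: unless something else is named, an energy here is an electronic energy at ωB97M-V/def2-TZVP on geometries from B3LYP-D3(BJ)/def2-SVP in the gas phase, and a barrier is counted from the minimum at the reactant end of the path. For the barriers, the calculation gives that from the amino member to the hydroxy member the barrier in electronic energy above the minimum at the reactant end of the path at ωB97M-V/def2-TZVP//B3LYP-D3(BJ)/def2-SVP in the gas phase goes up by 4.3 kcal/mol, from 56.5 kcal/mol to 60.8 kcal/mol.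

The group stands on C7. C7-C6 is the bond to ask about at once, then its counterpart C6-O2. How long is each at the saddle point, and what share of its change has each made? A word on the measure is needed here: the bond orders are of Wiberg's kind, in the IAO basis, at B3LYP-D3(BJ)/def2-SVP. By the calculation, the two members are about the same in the C6-O2 distance, the C7-C6 distance, the share of its change in bond order that C6-O2 has made and the share of its change in bond order that C7-C6 has made, all at the transition state. As for the place of the saddle point along the path, the transition state is central in both members.

There remains the end of the step. The product `CC(=O)O/C(N)=C/O` keeps the hydroxy group on the new double bond, and `CC(=O)O/C(N)=C/N` keeps the amino group there. What does each rearrangement cost between its two minima? According to the calculation, the reaction energy in electronic energy between the minima at the two ends of the path at ωB97M-V/def2-TZVP//B3LYP-D3(BJ)/def2-SVP in the gas phase for the hydroxy member, 24.4 kcal/mol, is higher than that for the amino member, 20.1 kcal/mol.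

A sceptic also asks what the barriers look like at the level of the geometries themselves. There the calculation gives a barrier for the hydroxy member of 60.4 kcal/mol in electronic energy above the minimum at the reactant end of the path at B3LYP-D3(BJ)/def2-SVP in the gas phase. Beside it stands a barrier for the amino member of 55.7 kcal/mol in electronic energy above the minimum at the reactant end of the path at B3LYP-D3(BJ)/def2-SVP in the gas phase.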